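The structures as drawn: `[CH:2]#[N+:5][CH2-:6].CS[CH:1]=[CH2:9]>>CS[C@@H:1]1[CH2:6][N:5]=[CH:2][CH2:9]1`. The step drawn here, read from left to right, is a 1,3-dipolar cycloaddition of a nitrile ylide to an alkene.

Start with what sits on the reacting carbons. On the alkene, C1 carries a methylthio group and one hydrogen, so the sulfur is bonded directly to a reacting atom. C9, the other alkene carbon, is a plain methylene end with two hydrogens. This molecule has no formal charges.

The ylide carries nothing but hydrogens. It is a chain of three atoms, C2, N5 and C6, with the nitrogen in the middle. C2 bears one hydrogen and sits at the triple-bonded end of the chain, while C6 is a methylene with two hydrogens at the other end. N5 has the formal positive charge and C6 the formal negative one, so the molecule as a whole is neutral.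

Two bonds form in this step, both between carbons, and each joins one end of the chain to one alkene carbon. C2 bonds to C9, giving the new bond C2-C9. C6 bonds to C1, the carbon with the sulfur on it, giving the new bond C6-C1. In the same step, C9-C1 drops to a single bond. No bond breaks, and every atom of both molecules ends up in the product.

What is new in the product is a five-membered ring of C1, C6, N5, C2 and C9, with one carbon-nitrogen double bond in it and no formal charges. C1 bears the methylthio group and one hydrogen, and it is drawn with a defined configuration. C2 bears its hydrogen on the doubly bonded carbon, and C6 and C9 are ring methylenes.

The geometries come from B3LYP-D3(BJ)/def2-SVP; the barriers, electronic energies in the gas phase, count from the separated molecules. This step's barrier reads 10.3 kcal/mol at M06-2X/def2-TZVP and 10.2 kcal/mol at ωB97M-V/def2-TZVP, a move by -0.1 kcal/mol. In its class, 104 steps computed alike, the same change comes to -0.2 kcal/mol in the median and to between -0.5 kcal/mol and +0.1 kcal/mol in eight of ten: this step lies inside that span. Between M06-2X/def2-TZVP and ωB97M-V/def2-TZVP the class's median move is small, -0.2 kcal/mol: on a next step of this class computed alike it is the allowance that counts: 0.3 kcal/mol around the barrier at M06-2X/def2-TZVP with the median added, as in eight of ten or more of these steps. For this step the sum is 10.1 kcal/mol and the barrier at ωB97M-V/def2-TZVP 10.2 kcal/mol: 0.1 kcal/mol apart, within the allowance; without the median added the miss is 0.1 kcal/mol; this step is one of the 104 steps counted.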